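The forecaster could see two drawn molecules, the bonds that change, the level and the medium, and it could see no number from the calculation. A synthetic chemist starts from the same drawing: `[N-:1]=[N+:4]=[O:3].Fc1cccc([C:9]#[CH:5])c1>>Fc1cccc(-[c:9]2[o:3][n:4][n:1][cH:5]2)c1`. The step drawn here, read from left to right, is a 1,3-dipolar cycloaddition of nitrous oxide to an alkyne. Partner A is `[N-:1]=[N+:4]=[O:3]`, which bears N1, O3 and N4, and partner B is `[CH:5]#[C:9]c1cccc(F)c1`, which bears C5 and C9.

Reading the drawing, N1 is the end nitrogen of partner A, N4 is its middle atom and O3 is its oxygen. Partner B has a terminal triple bond: C5 carries the hydrogen, and C9 carries the benzene ring with its fluorine in the meta position. Two bonds form, O3-C9 and N1-C5, and the product holds a five-membered ring of O3, N4, N1, C5 and C9.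

The forecaster reasoned that nitrous oxide is a very reluctant dipole with a strongly held pi system. It reasoned that the alkyne is a poorer partner than an alkene because the triple bond must bend. Both facts should push the barrier up. The aryl group was thought to give some help through conjugation. From these facts the forecaster inferred a figure for the barrier.

On the two new bonds, the forecaster expected unequal lengths at the saddle point. It reasoned that the terminal nitrogen is the better nucleophile and that C5 is the more electrophilic alkyne carbon, a pairing that is probably backwards, since that nitrogen is usually the electrophilic end of nitrous oxide. On the forecaster's premise, the N1-C5 contact should be the short one. It reasoned that the oxygen end bonds poorly and that the aryl ring on C9 should stabilise positive character there. So O3-C9 should stay appreciably longer.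

The forecaster reasoned that the dipole must bend and the alkyne must distort well before the bonds are made. The forecaster judged that the product should be considerably more stable than the separated partners. The forecaster concluded that the transition state should sit in the middle of the path.

Now to the calculation, starting with energy. Energies are given in electronic energy at ωB97M-V/def2-TZVP//B3LYP-D3(BJ)/def2-SVP in the gas phase and a barrier is counted from the separated molecules, unless something else is named. A practical way into a barrier is to ask what each partner pays to distort and what the two get back from their contact. The 29.3 kcal/mol of electronic energy to distort partner A, the 9.5 kcal/mol of electronic energy to distort partner B and the electronic interaction energy of -15.5 kcal/mol between them add up to the barrier of 23.3 kcal/mol in electronic energy above the separated molecules at B3LYP-D3(BJ)/def2-SVP in the gas phase. The electronic distortion energy of partner B at B3LYP-D3(BJ)/def2-SVP in the gas phase, 9.5 kcal/mol, is smaller than that of partner A, 29.3 kcal/mol.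

The frontier orbitals of the two partners are the next thing to look at. The gap from the HOMO of partner A to the LUMO of partner B at B3LYP-D3(BJ)/def2-SVP, 8.0 eV, is larger than the gap from the HOMO of partner B to the LUMO of partner A at B3LYP-D3(BJ)/def2-SVP, 6.2 eV.

A synthetic chemist asks about the surroundings as well. At B3LYP-D3(BJ)/def2-SVP, in electronic energy, a conductor-like polarizable continuum model of acetonitrile in place of the gas phase raises the barrier, counted from the separated molecules, by 1.6 kcal/mol. At B3LYP-D3(BJ)/def2-SVP, in electronic energy, the SMD (solvation model based on density) continuum model of toluene in place of the gas phase moves the barrier, counted from the separated molecules, by 0.1 kcal/mol: the two values count as about the same.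

Now the height of the climb itself. On the geometries optimised at B3LYP-D3(BJ)/def2-SVP, the saddle point's and those of the minima on both sides, the barrier in electronic energy above the separated molecules in the gas phase comes to 23.3 kcal/mol at B3LYP-D3(BJ)/def2-SVP, 26.6 kcal/mol at B3LYP-D3(BJ)/def2-TZVP, 27.1 kcal/mol at M06-2X/6-31G(d), 31.6 kcal/mol at ωB97X-D/def2-TZVP and 29.0 kcal/mol at ωB97M-V/def2-TZVP. The blind forecast of 29.0 kcal/mol for the barrier in electronic energy above the separated molecules at ωB97M-V/def2-TZVP//B3LYP-D3(BJ)/def2-SVP in the gas phase came out exactly right, which counts as a hit.

The finished ring comes next, with a reaction energy of -46.0 kcal/mol at ωB97M-V/def2-TZVP//B3LYP-D3(BJ)/def2-SVP in the gas phase, in electronic energy, between the separate, relaxed molecules of the two sides.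

The geometry of the saddle point is the next question. The five reacting atoms form a ring there. Its optimised structure has an N1-C5 distance of 1.99 Å at the transition state. The forecast of 2.05 Å for N1-C5 came out 0.06 Å too long, which counts as a hit. The oxygen side of the ring has an O3-C9 distance of 2.21 Å. The forecast of 2.35 Å for O3-C9 came out 0.14 Å too long, which counts as a hit. The closed ring has an O3-C9 distance of 1.33 Å at the product end of the path and an N1-C5 distance of 1.37 Å.

Charges are IAO charges and bond orders are Wiberg bond orders in the IAO basis, at B3LYP-D3(BJ)/def2-SVP. The two new bonds carry an O3-C9 bond order of 0.25 at the transition state and an N1-C5 bond order of 0.40. The bonds already present in the partners carry an O3-N4 bond order of 1.44, an N4-N1 bond order of 2.11 and a C9-C5 bond order of 2.43. Put in terms of progress, O3-C9 has covered 21% of the way to its product bond order. For the other new bond, N1-C5 has covered 32% of the way to its product bond order. On average the two forming bonds stand at 26% of their change in bond order. The pair shows a synchronicity of 0.80 at the transition state. Along the path O3-C9 lags behind N1-C5. The path has a single stage. The blind forecast that the transition state would be central does not hold: the saddle point is early.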